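I start with what is drawn. The aryl reaction reads `Fc1cccc([N:7]=[N+:4]=[N-:1])c1.N#C[C:5](C#N)=[CH2:9]>>N#C[C:5]1(C#N)[N:1]=[N:4][N:7](c2cccc(F)c2)[CH2:9]1`. The alkene `[CH2:9]=[C:5](C#N)C#N` carries two cyano groups on C5. C9 is a bare methylene end. The azide `[N-:1]=[N+:4]=[N:7]c1cccc(F)c1` bears the 3-fluorophenyl group on N7. N4 stands in the middle of the azide chain, and N1 is its free end. Now I make the one swap. The 3-fluorophenyl group goes and an ethyl group takes its place, which gives the azide `CC[N:7]=[N+:4]=[N-:1]`. The alkene stays as it was. The change sits directly on N7, an atom that gains a bond. Two bonds form, N7-C9 and N1-C5. The product ring has five atoms: N1, N4, N7, C9 and C5.

What would the structures alone lead someone to say? A forecaster expected the azide to donate into the empty orbital of the alkene. The forecaster reasoned that the nucleophilicity of N7 would decide the barrier. An ethyl group should leave the lone pair on N7 available. A 3-fluorophenyl ring should delocalize that pair into its pi system, and its meta fluorine should withdraw further by induction. Conjugation should also stabilize the aryl azide at the start. The forecaster concluded that the ethyl azide would reach its transition state with less energy, by a moderate margin.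

Unless something else is named, barriers are counted from the separated molecules and given in electronic energy, in the gas phase, at ωB97M-V/def2-TZVP//B3LYP-D3(BJ)/def2-SVP. On direction: the blind forecast that the ethyl member would have the lower barrier holds: the barrier in electronic energy above the separated molecules at ωB97M-V/def2-TZVP//B3LYP-D3(BJ)/def2-SVP in the gas phase for the ethyl member, 12.1 kcal/mol, is lower than that for the 3-fluorophenyl member, 15.9 kcal/mol. The blind forecast of 2.5 kcal/mol for the gap by which the ethyl member would lie below the other, both barriers taken in electronic energy above the separated molecules at ωB97M-V/def2-TZVP//B3LYP-D3(BJ)/def2-SVP in the gas phase, came out 1.3 kcal/mol too small, which counts as a hit. Read from one member to the other, the barrier in electronic energy above the separated molecules at ωB97M-V/def2-TZVP//B3LYP-D3(BJ)/def2-SVP in the gas phase of the 3-fluorophenyl member lies 3.8 kcal/mol above that of the ethyl member.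

Now I open up the two transition states. By bond order is meant the Wiberg bond order in the IAO basis, at B3LYP-D3(BJ)/def2-SVP. I go to the changed atom and ask about N7-C9, then about its partner N1-C5. The optimised structures have lengths of 1.92 Å for N7-C9 and 2.38 Å for N1-C5 at the transition state of the 3-fluorophenyl member, and lengths of 1.90 Å for N7-C9 and 2.47 Å for N1-C5 at the transition state of the ethyl member. The two members are about the same in the N7-C9 distance and the mean share of their change in bond order that the two forming bonds have made, all at the transition state. I set that aside and stay with the bond at the other end of the azide. In the calculation, N1-C5 at the transition state of the 3-fluorophenyl member, 2.38 Å, is shorter than that bond at the transition state of the ethyl member, 2.47 Å. Within the ethyl member I compare the two forming bonds. At the transition state of the ethyl member, N1-C5 is less advanced than N7-C9.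

How evenly do the two bonds change? The synchronicity at the transition state of the 3-fluorophenyl member, 0.71, is larger than that at the transition state of the ethyl member, 0.64. Where on the path do these saddle points sit? The transition state is early in both members.

Where does the step end? The reaction energy in electronic energy between the separate, relaxed molecules of the two sides at ωB97M-V/def2-TZVP//B3LYP-D3(BJ)/def2-SVP in the gas phase for the ethyl member, -22.7 kcal/mol, is lower than that for the 3-fluorophenyl member, -20.4 kcal/mol. I check the barriers once again, at the level of the geometries. The calculation has it that the barrier in electronic energy above the separated molecules at B3LYP-D3(BJ)/def2-SVP in the gas phase for the 3-fluorophenyl member, 11.0 kcal/mol, is higher than that for the ethyl member, 7.4 kcal/mol.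

Does the N1-C5 distance at the transition state go along with the barrier here?

In this pair the lower barrier in electronic energy above the separated molecules at ωB97M-V/def2-TZVP//B3LYP-D3(BJ)/def2-SVP in the gas phase goes with the longer N1-C5 distance at the transition state.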